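`Cl[C:1]#[N+:7][O-:8].COC(=O)[C:4](CO)=[CH2:9]`

Two bonds form in this reaction: the new bond C1-C4 joins the carbon end of the nitrile oxide to the substituted carbon of the alkene, and the new bond O8-C9 joins the oxygen end of the nitrile oxide to the methylene end of the alkene. C1-N7, drawn as a triple bond in the reactant, drops to a double bond, and C4-C9 drops to a single bond. No bond breaks outright. The whole change is drawn as `Cl[C:1]#[N+:7][O-:8].COC(=O)[C:4](CO)=[CH2:9]>>COC(=O)[C@@:4]1(CO)[C:1](Cl)=[N:7][O:8][CH2:9]1`.

The nitrile oxide is `[O-:8][N+:7]#[C:1]Cl`, a chain of chlorine, C1, N7 and O8, in which N7 carries a formal positive charge and O8 a formal negative charge. The chlorine atom is the one substituent on C1. The alkene is `[CH2:9]=[C:4](CO)C(=O)OC`, a methyl ester. Its substituted carbon, C4, bears the ester group and a hydroxymethyl group, and its other alkene carbon, C9, bears hydrogens alone.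

The product is `COC(=O)[C@:4]1(CO)[CH2:9][O:8][N:7]=[C:1]1Cl`. It holds a five-membered ring of one oxygen, one nitrogen and three carbons, and it carries no formal charges. Going round the ring, one meets C1, N7, O8, C9 and C4. The chlorine atom stays on C1, now a ring carbon. C4 keeps the ester group and the hydroxymethyl group, and as a ring carbon with four different substituents it is a stereocentre, drawn with one defined configuration. C9 is a ring methylene, placed between O8 and C4. At the transition state the reacting atoms form a ring of five atoms, and the ester carbonyl group is s-trans to the reacting C4-C9 double bond.

For this reaction's class there is a card, counted over 48 reactions that we computed ourselves; as drawn, each is a 1,3-dipolar cycloaddition of a nitrile oxide to an alkene, and each has a path that joins its two ends; all of them are computed here along the path that bonds the substituted carbon of the alkene to the carbon end of the dipole, pair a nitrile oxide with a 1,1-disubstituted alkene, and vary in the group on the nitrile oxide's carbon and in the group on the acrylate carbon that bears the ester; the card was counted without this reaction, of which the same holds. At ωB97M-V/def2-TZVP//B3LYP-D3(BJ)/def2-SVP in the gas phase, all energies are electronic; a barrier counts from the separated molecules. The card's barriers have a median of 11.9 kcal/mol, which is the card's estimate for this reaction; eight of ten lie between 9.2 kcal/mol and 14.7 kcal/mol. The card's test on itself: each member is left out in turn and given the median of the others; the mean absolute error is 1.8 kcal/mol, and 58% of the estimates lie within two kcal/mol. Computed for this reaction itself, the barrier is 7.1 kcal/mol. That lies under the lower end of the span of the card's middle eight tenths. The estimate came out 4.8 kcal/mol too high, a miss larger than the card's mean error of 1.8 kcal/mol. At the saddle point, C1-C4 measures 2.20 Å to 2.29 Å in eight of ten of the card's reactions; the estimate, their median, is 2.24 Å, the calculated length 2.33 Å, 0.09 Å apart; O8-C9 measures 2.11 Å to 2.25 Å in eight of ten of the card's reactions; the estimate, their median, is 2.20 Å, the calculated length 2.20 Å, 0.00 Å apart. Of the two forming bonds, estimate and calculation have the same one as the longer: C1-C4. By how far its bonds have changed, this is an early transition state.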